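Look at the two molecules as drawn before you think of any energy. The diene `CO[C:1]([CH:7]=[CH2:3])=[CH2:5]` carries a methoxy group on C1, an inner carbon of its four-carbon chain; C5 and C3 are its two methylene ends, and C7 bears only hydrogen. The alkene `CN(C)C(=O)[CH:6]=[CH2:4]` has the dimethylamide group on C6, and C4 is its free methylene end.

Which bonds have to change to reach `CO[C:1]1=[CH:7][CH2:3][CH2:4][C@H:6](C(=O)N(C)C)[CH2:5]1`? Two new bonds: C3-C4 forms, and C5-C6 forms. Inside the diene, C7-C1 rises to a double bond. C3-C7 drops to a single bond, C1-C5 drops to a single bond, and C4-C6 drops to a single bond. In the product the methoxy group still stands on C1 and the amide on C6, with C5 between them.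

What does the saddle point look like? The reacting atoms form a ring of six atoms there, the diene is s-cis, and the approach is exo.

Now you need a convention, and here it is: energies are given in electronic energy at B3LYP-D3(BJ)/def2-SVP in the gas phase, unless something else is named, and a barrier is counted from the separated molecules. That is also the level at which the saddle point and the minima on both sides were optimised; every other level is a single point on those structures.

How high is the barrier at the geometry's own level? The calculation finds a 12.0 kcal/mol barrier in electronic energy above the separated molecules at B3LYP-D3(BJ)/def2-SVP in the gas phase, and beside it stands a -47.2 kcal/mol reaction energy in electronic energy between the separate, relaxed molecules of the two sides at B3LYP-D3(BJ)/def2-SVP in the gas phase.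

What does the same step show once the dispersion term is left out? You then get a 21.7 kcal/mol barrier in electronic energy above the separated molecules at B3LYP/def2-SVP//B3LYP-D3(BJ)/def2-SVP in the gas phase. For this saddle point, at B3LYP-D3(BJ)/def2-SVP, in electronic energy, the D3(BJ) dispersion term lowers the barrier, counted from the separated molecules, by 9.6 kcal/mol. On the product side this level has a -39.4 kcal/mol reaction energy in electronic energy between the separate, relaxed molecules of the two sides at B3LYP/def2-SVP//B3LYP-D3(BJ)/def2-SVP in the gas phase.

Next, keep the dispersion term and change the basis set. The single points yield a 15.8 kcal/mol barrier in electronic energy above the separated molecules at B3LYP-D3(BJ)/def2-TZVP//B3LYP-D3(BJ)/def2-SVP in the gas phase. As for the shift, set against B3LYP-D3(BJ)/def2-SVP, B3LYP-D3(BJ)/def2-TZVP//B3LYP-D3(BJ)/def2-SVP raises the barrier, counted from the separated molecules, by 3.8 kcal/mol, both in electronic energy in the gas phase. Its companion is a -39.7 kcal/mol reaction energy in electronic energy between the separate, relaxed molecules of the two sides at B3LYP-D3(BJ)/def2-TZVP//B3LYP-D3(BJ)/def2-SVP in the gas phase.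

And the remaining level? It comes with an 18.0 kcal/mol barrier in electronic energy above the separated molecules at M06-2X/def2-TZVP//B3LYP-D3(BJ)/def2-SVP in the gas phase and a -45.9 kcal/mol reaction energy in electronic energy between the separate, relaxed molecules of the two sides at M06-2X/def2-TZVP//B3LYP-D3(BJ)/def2-SVP in the gas phase. Here, set against B3LYP-D3(BJ)/def2-SVP, M06-2X/def2-TZVP//B3LYP-D3(BJ)/def2-SVP raises the barrier, counted from the separated molecules, by 6.0 kcal/mol, both in electronic energy in the gas phase.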